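`Br[c:2]1[cH:9][cH:3]o[cH:1]1.C[N:4]=[O:5]`

Bonds to make: C3-N4 forms and C1-O5 forms, and these are the two new bonds of the whole change. In the same step the double bonds of the furan ring as usually drawn, C3-C9 and C2-C1, each drop to a single bond, the N4-O5 double bond drops to a single bond as well, and C9-C2, single in the furan, rises to a double bond. Nothing breaks outright: every pair of atoms joined at the start is still joined at the end. The whole change, with labels on the reacting atoms: `Br[c:2]1[cH:9][cH:3]o[cH:1]1.C[N:4]=[O:5]>>C[N:4]1[C@@H:3]2O[C@@H:1]([C:2](Br)=[CH:9]2)[O:5]1`.

The ring partner is `Brc1ccoc1`, labelled `Br[c:2]1[cH:9][cH:3]o[cH:1]1`: a furan with one bromine. The ring oxygen carries no label and sits between C1 and C3, the two carbons that take on new bonds. Each of these has one hydrogen. The bromine stands on C2, right next to C1, and C9 has a hydrogen. The other partner is nitrosomethane, `CN=O`, labelled `C[N:4]=[O:5]`. Its methyl group is on N4, and O5 is a terminal oxygen. So nitrogen goes to C3 and oxygen goes to C1, the carbon beside the bromine. The path taken here is endo, and at the transition state the reacting atoms form a ring of six atoms.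

The product is the bicycle `CN1O[C@H]2O[C@@H]1C=C2Br`, labelled `C[N:4]1[C@@H:3]2O[C@@H:1]([C:2](Br)=[CH:9]2)[O:5]1`. C1 and C3 are its bridgeheads, and three bridges join them: the old ring oxygen alone, the pair C2 and C9, and the pair N4 and O5. The bromine stays on C2, now an alkene carbon, and C9 keeps its hydrogen. The methyl group stays on N4, which is now bonded to C3 and O5. O5 links N4 to C1, and each bridgehead keeps its hydrogen.

For this reaction's class there is a card, counted over 34 reactions that we computed ourselves; as drawn, each is a hetero-Diels-Alder reaction of a diene with a heterodienophile, and each has a path that joins its two ends; all of them are computed here along the path that takes the endo approach, form pairings other than those of a cyclopentadiene, a furan, butadiene, a 1-substituted open-chain diene or a 2-substituted open-chain diene with an aliphatic aldehyde, and have 7 to 9 non-hydrogen atoms in all. Energies are electronic energies at ωB97M-V/def2-TZVP//B3LYP-D3(BJ)/def2-SVP in the gas phase; a barrier counts from the separated molecules. On the card the middle eight tenths of the barriers run from 11.8 kcal/mol to 19.4 kcal/mol, around a median of 13.6 kcal/mol. Tried on its own members, each left out in turn, the median of the others misses the calculated barrier by 2.8 kcal/mol on the mean; 59% of these estimates lie within two kcal/mol. This reaction's own estimate, made without it, is 13.5 kcal/mol. The barrier from the calculation itself is 19.7 kcal/mol. This barrier lies over the upper end of the span in which eight of ten of the card's barriers lie. At 6.2 kcal/mol too low, the estimate's miss is larger than the card's mean error of 2.8 kcal/mol. At the saddle point, for C3-N4 eight of ten of the card's reactions have 1.66 Å to 1.97 Å, the card estimates 1.93 Å, and the calculation gives 1.69 Å; for C1-O5 eight of ten of the card's reactions have 2.06 Å to 2.64 Å, the card estimates 2.57 Å, and the calculation gives 2.05 Å. The saddle point is central, judged by how far the bond changes have come.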